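`O=[c:7]1[o:5][n:8][c:4](-[c:9]2ccccn2)[o:3]1>>O=[C:7]=[O:5].c1cc[c:9]([N:8]=[C:4]=[O:3])nc1`

`O=[c:7]1[o:5][n:8][c:4](-[c:9]2ccccc2F)[o:3]1>>O=[C:7]=[O:5].Fc1cccc[c:9]1[N:8]=[C:4]=[O:3]`

Each of the two reactions drawn here, read from left to right, is a loss of carbon dioxide from a dioxazolone to an isocyanate (the Lossen type).

Common to the 2-pyridyl member and the 2-fluorophenyl member is a five-membered ring of C7, O5, N8, C4 and O3, closed by the bond from O3 back to C7. C7 bears an exocyclic oxygen as a carbonyl group. The bond changes as drawn are also common to the two reactions: C9-N8 forms, and C9-C4, N8-O5 and C7-O3 break. C4-O3 rises to a double bond. O5-C7 rises to a double bond. The ring therefore opens, and C9 passes from C4 to N8. The one group that is changed is the group on C4, which is bonded to that atom through C9. In the 2-pyridyl member it is a pyridine ring, with the ring nitrogen bonded directly to C9. In the 2-fluorophenyl member it is a benzene ring, with fluorine on the ring carbon next to C9. The changed group thus sits on a reacting atom, and its own atom C9 is a reacting atom as well. C7, O5 and the exocyclic oxygen leave as carbon dioxide. The other product in each reaction is an isocyanate, with N8, C4 and O3 in a chain and the 2-pyridyl or 2-fluorophenyl group on N8.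

Two barriers that lie 1.0 kcal/mol or less apart count as too close to call; each structure is the one optimised in the gas phase, with the solvent model added by a single-point calculation; the zero of both barriers is the reactant at its lowest located minimum; all barriers here are electronic energies from one level, B3LYP-D3(BJ)/def2-SVP.

The barriers in the gas phase are 41.5 kcal/mol for the 2-pyridyl member and 40.4 kcal/mol for the 2-fluorophenyl member; the gap is 1.1 kcal/mol, and the lower barrier is the 2-fluorophenyl member's.

The 2-pyridyl member comes to a barrier of 41.1 kcal/mol in a conductor-like polarizable continuum model of acetonitrile, the 2-fluorophenyl member to one of 40.5 kcal/mol; at 0.6 kcal/mol apart the two are too close to call.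

From the gas phase to the conductor-like model of acetonitrile the 2-pyridyl member's barrier moves by -0.4 kcal/mol and the 2-fluorophenyl member's by +0.1 kcal/mol; the gap, the 2-fluorophenyl member's barrier less the 2-pyridyl member's, goes from -1.1 kcal/mol to -0.6 kcal/mol: a move of 0.5 kcal/mol.

For the 269 pairs counted in this class, which 190 reactions make up, the same change of medium moves a barrier by 0.7 kcal/mol in the median and a pair's gap by 0.4 kcal/mol, sizes without sign; eight of ten gaps move by 0.9 kcal/mol or less; of the 63 pairs whose gap is called in the gas phase, the order in the conductor-like model of acetonitrile is the same in 51, the reverse in none and too close to call in 12; this pair is among those counted.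

Turning to a further pair of the class, the estimate of the gap in the conductor-like model of acetonitrile is the gap in the gas phase, to within 0.9 kcal/mol in eight cases of ten; the barriers themselves move somewhat further: 0.7 kcal/mol in the median against 0.4 kcal/mol, less than twice as far; these numbers leave aside how near the continuum model comes to the truth.

Worked on this pair: a move of 0.5 kcal/mol, within the allowance of 0.9 kcal/mol; and the order that is called in the gas phase cannot be called in the conductor-like model of acetonitrile.

How often such an estimate holds was counted on some computed cases of the class; for further cases it may hold less often.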